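Start with what sits on the reacting carbons as drawn. The diene `CC(=O)O/[CH:7]=[CH:3]/[CH:4]=[CH:8]/C` carries an acetoxy group on C7 at one end and a methyl group on C8 at the other, with C3 and C4 as the bare carbons in the middle. The alkene partner `NC(=O)[CH:6]=[CH2:9]` carries its amide group on C6, while C9 is a plain methylene end. Two new bonds form in each path, and each path closes a new six-membered ring. In every case C4-C3 rises to a double bond. C3-C7, C8-C4 and the alkene bond between C6 and C9 each drop to a single bond.

The fork lies in how the ends are paired. One pairing joins C8 to C6 and C7 to C9, and path 3 and path 4 go this way: `CC(=O)O/[CH:7]=[CH:3]/[CH:4]=[CH:8]/C.NC(=O)[CH:6]=[CH2:9]>>CC(=O)O[C@@H:7]1[CH:3]=[CH:4][C@H:8](C)[C@H:6](C(N)=O)[CH2:9]1`. This puts the amide carbon next to the methyl carbon in the ring, while the methylene carbon is joined to the acetoxy carbon. The other pairing joins C8 to C9 and C7 to C6, and path 1 and path 2 go this way: `CC(=O)O/[CH:7]=[CH:3]/[CH:4]=[CH:8]/C.NC(=O)[CH:6]=[CH2:9]>>CC(=O)O[C@H:7]1[CH:3]=[CH:4][C@@H:8](C)[CH2:9][C@@H:6]1C(N)=O`. Here the amide carbon ends up next to the acetoxy carbon. Each pairing can be reached by two approaches of the s-cis diene. Path 3 and path 1 are endo, while path 4 and path 2 are exo.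

The forecaster reasoned that the lone pair on the acetoxy oxygen would push electron density to C8. The forecaster reasoned that the amide carbonyl would make C9 the most electrophilic site. The forecaster expected that joining C8 to C9 and C7 to C6 would be the best match of polarity. The forecaster judged that the methyl group on C8 would be a far weaker donor than the acetoxy group. The forecaster argued that joining C8 to the amide-bearing C6 would be a further penalty on path 3 and path 4. The forecaster thought that the endo approach would bring the lower barrier within each pairing. The forecaster expected that the barriers would rise in the order path 1, path 2, path 3, path 4.

The level is ωB97M-V/def2-TZVP//B3LYP-D3(BJ)/def2-SVP in the gas phase and the energies are given in electronic energy, unless something else is named; a barrier is counted from the separated molecules. The blind forecast that the barriers would rise in the order path 1, path 2, path 3 and path 4 does not hold: in rising order of the barrier in electronic energy above the separated molecules at ωB97M-V/def2-TZVP//B3LYP-D3(BJ)/def2-SVP in the gas phase: path 1, 14.2 kcal/mol; path 3, 15.9 kcal/mol; path 2, 17.3 kcal/mol, and path 4, 18.3 kcal/mol, about the same.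

In the calculation, path 1 is favoured over path 3, of the paths computed, and the barrier in electronic energy above the separated molecules at ωB97M-V/def2-TZVP//B3LYP-D3(BJ)/def2-SVP in the gas phase of path 1 lies 1.7 kcal/mol below that of path 3. Set beside path 2, the barrier in electronic energy above the separated molecules at ωB97M-V/def2-TZVP//B3LYP-D3(BJ)/def2-SVP in the gas phase of path 1 lies 3.1 kcal/mol below that of path 2.

Now to the transition states themselves, one pairing at a time. Bond orders are Wiberg bond orders in the IAO basis and charges are IAO charges, at B3LYP-D3(BJ)/def2-SVP. By the endo approach, C8-C6 has made 30% of its change in bond order at the transition state of path 3, and C7-C9 has made 41% of its change in bond order. By the exo approach to the same pairing, C8-C6 has made 29% of its change in bond order at the transition state of path 4, and C7-C9 has made 44% of its change in bond order. On this exo path, C7-C9 is further along than C8-C6 at the transition state of path 4.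

The other pairing gets the same reading. By the exo approach, C8-C9 has made 42% of its change in bond order at the transition state of path 2, and C7-C6 has made 28% of its change in bond order. By the endo approach, C8-C9 has made 45% of its change in bond order at the transition state of path 1, and C7-C6 has made 27% of its change in bond order. As for where the saddle points lie along the way, the transition state is early in all four paths.

The two alkene carbons can be read across the four paths as well. Path 3 has a charge of -0.20 e on C6 at the transition state of path 3 and a charge of -0.26 e on C9. Path 4 has a charge of -0.22 e on C6 at the transition state of path 4 and a charge of -0.25 e on C9. Path 2 has a charge of -0.25 e on C9 at the transition state of path 2 and a charge of -0.21 e on C6. Path 1 has a charge of -0.25 e on C9 at the transition state of path 1 and a charge of -0.22 e on C6.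

That leaves the four ring products. Turning to them, in rising order of the reaction energy in electronic energy between the separate, relaxed molecules of the two sides at ωB97M-V/def2-TZVP//B3LYP-D3(BJ)/def2-SVP in the gas phase: path 2, -48.8 kcal/mol; path 4, -46.7 kcal/mol, and path 1, -46.6 kcal/mol, about the same; path 3, -44.5 kcal/mol.

Does the reaction energy go along with the barrier here?

Among the four paths, in three of the four pairs that differ in both, the lower barrier in electronic energy above the separated molecules at ωB97M-V/def2-TZVP//B3LYP-D3(BJ)/def2-SVP in the gas phase goes with the higher reaction energy between the separate, relaxed molecules of the two sides, in the other one with the lower; in one further pair the barrier differs though the reaction energy does not.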